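Look at the substrate and the pyrazolide, drawn with labels on the reacting atoms: `c1([C@@H]2CCNC[C@H]2NC(c2cc(c(o2)-c2n(nc[c:2]2[Cl:8])C)Br)=O)ccc(cc1)Cl.[n-:7]1nccc1>>c1(cc(C(N[C@@H]2CNCC[C@H]2c2ccc(cc2)Cl)=O)oc1-c1n(C)nc[c:2]1-[n:7]1cccn1)Br.[Cl-:8]`. C2 is a carbon of the pyrazole ring that carries a methyl group on nitrogen, and C2 bears the chlorine Cl8. One neighbour of C2 is a ring carbon with a hydrogen. The other neighbour carries the furan ring, and that furan has a bromine on the carbon next to the link. What about the partner? N7 is a ring nitrogen of the pyrazolide, and the formal negative charge is drawn on it. Which bonds change? Compare the two sides: C2-N7 forms, C2-Cl8 breaks, and chloride stands on the right.

In kind, the step is an attack by an anion on a halogen-bearing aromatic carbon.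

So what do you want to know? How high is the barrier of this step? In which kind of energy do you quote it, and from which zero? Let us fix the convention: the measure is gas-phase electronic energy, from the isolated molecules, if nothing else is said. The neural network potential OrbMol v2 provided both energies and geometries.

What does the saddle point cost on that footing? The saddle point has a barrier of 6.8 kcal/mol in electronic energy above the isolated molecules. The path began from a single initial conformer.

Now change the kind of energy. What are low modes after Grimme? Each vibration's entropy is placed between that of a harmonic oscillator and that of a free rotor, the softer the vibration, the closer to the rotor, while zero-point energy and enthalpy stay harmonic. And the effect on this step? The barrier counted from the separated molecules grows by 14.0 kcal/mol once free energy (low modes after Grimme, at 298 K and 1 atm) is used instead of electronic energy. The saddle point now has a barrier of 20.8 kcal/mol in free energy above the separated molecules.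

And if you move the zero of the count? Back in electronic energy, the saddle point has a barrier of 30.5 kcal/mol in electronic energy above the two partners' complex. The electronic barrier is 23.7 kcal/mol higher from the complex of the two partners than from the separate molecules. Free energy gives the saddle point a barrier of 30.5 kcal/mol in free energy above the partners' complex.

Where does the step go? It has a -30.0 kcal/mol reaction energy in electronic energy from start to end of the path, the products staying together as one complex (a count from the complex of the reactants, not from the separated molecules). The potential imitates ωB97M-V with def2-TZVPD. The energy of the saddle point was lowered by three tenths of a kcal/mol, to agree with DFT on related steps.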